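Take a look at the board, and begin with what sits on the atoms that react. You have two molecules. The first is the azide `[N-:3]=[N+:2]=[N:4]c1cccc(F)c1`. Its chain of three nitrogens runs N4, N2, N3. N4 carries a benzene ring, and that ring has a fluorine in the meta position. N2 is the central nitrogen. N3 is the terminal nitrogen and has no substituent at all. The second molecule is the alkene `[CH2:8]=[C:6](C)OCC`. Its double bond runs from C6 to C8. C6 carries an oxygen with an ethyl group on it, and a methyl group as well. C8 is a methylene end with two hydrogens.

Now the reaction as drawn: `Fc1cccc([N:4]=[N+:2]=[N-:3])c1.CCO[C:6](C)=[CH2:8]>>CCO[C@@:6]1(C)[N:4](c2cccc(F)c2)[N:2]=[N:3][CH2:8]1`. As drawn, from left to right, this step is a 1,3-dipolar cycloaddition of an azide to an alkene.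

Read the two sides against each other. On the right you find the product `CCO[C@:6]1(C)[CH2:8][N:3]=[N:2][N:4]1c1cccc(F)c1`, and it holds a ring of five atoms. Two bonds form: N4-C6 and N3-C8. N4-N2 drops to a single bond, and C6-C8 drops to a single bond. In the ring as drawn, N2 and N3 are joined by a double bond. C6 ends up with four neighbours: N4, C8, the oxygen and the methyl carbon. The drawing tells you which bonds change. It leaves the path open, and you will now follow that path from the reactant end to the product end.

Two conventions come along with you. The charges are IAO charges and the bond orders are of Wiberg's kind, in the IAO basis. Also, unless something else is named, barriers are counted from the complex of the two partners and given in electronic energy, in the gas phase, at B3LYP-D3(BJ)/def2-SVP.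

Keep your eye on N3 and C8, and on N4 and C6. Once 26% of the stretch of the path in which the bonds change lies behind, the electronic energy at B3LYP-D3(BJ)/def2-SVP in the gas phase has come to 17.2 kcal/mol above the complex of the two partners; N4-C6 measures 2.40 Å (bond order 0.14), N3-C8 measures 2.18 Å (0.30).

Where does the transition state lie? The transition state is reached at 36% of the stretch of the path in which the bonds change. And by the bond orders? The two forming bonds have made 33% of their change in bond order at the transition state, on average: by that measure (under 40% early, over 60% late) it is early; where it lies on the way, in per cent of the stretch, is another measure.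

How high is the barrier? The climb comes out as an 18.0 kcal/mol barrier at B3LYP-D3(BJ)/def2-SVP in the gas phase, in electronic energy, above the complex of the two partners. Beside it stands a 23.3 kcal/mol barrier at ωB97M-V/def2-TZVP//B3LYP-D3(BJ)/def2-SVP in the gas phase, in electronic energy, above the complex of the two partners.

Do N3-C8 and N4-C6 change together, or one after the other? Along the path N3-C8 changes before N4-C6. Where along the stretch does each reach its midpoint? N3-C8 is half changed at 39% of the stretch of the path in which the bonds change, and N4-C6 is half changed at 64% of that stretch. The path has a single stage.

Look once more at N3 and C8, and at N4 and C6. Once 49% of the stretch of the path in which the bonds change lies behind, the electronic energy at B3LYP-D3(BJ)/def2-SVP in the gas phase has come to 15.8 kcal/mol above the complex of the two partners; N4-C6 measures 2.22 Å (bond order 0.32), N3-C8 measures 1.83 Å (0.66). From the point at 49% of that stretch the energy has 36.7 kcal/mol yet to fall to the minimum at the product end of the path. The calculation gives a reaction energy of -20.9 kcal/mol at B3LYP-D3(BJ)/def2-SVP in the gas phase, in electronic energy, between the minima at the two ends of the path.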